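What lay before the forecaster was a pair of drawn structures, the list of bonds that change, and the level and medium of the calculation to come; what it lacked was any number from that calculation. The reactant is `CC(C)(C)O[C:9]#[C:3][CH2:5][O:7][CH:1]=[CH2:2]` and the product is `CC(C)(C)O[C:9]([CH2:2][CH:1]=[O:7])=[C:3]=[CH2:5]`. In the reactant a vinyl group, C1 and C2, hangs on the ether oxygen O7. That oxygen is joined through the methylene carbon C5 to the alkyne carbons C3 and C9, and C9 carries the tert-butoxy group. To reach the product, C2-C9 forms and O7-C5 breaks. As drawn, C1-O7 rises to a double bond, C5-C3 rises to a double bond, C2-C1 drops to a single bond, and the triple bond between C3 and C9 becomes a double bond of an allene. The reacting atoms C2, C1, O7, C5, C3 and C9 make up a ring of six atoms at the transition state.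

The forecaster reasoned that these changes would happen in a single cyclic event with no intermediate. It reasoned that the tert-butoxy group on C9 should make the alkyne richer in electrons, and that this group should also steady the allene of the product. The forecaster expected a clearly exergonic step, since an alkyne and an enol ether would be traded for an allene and a carbonyl group. For the barrier, the forecaster argued from the heating that rearrangements of this kind would need, and it thought that the substituted alkyne and the energy set free should place the value somewhat under that of the parent allyl case. For the geometry, the forecaster pictured a roughly synchronous saddle point with both changing bonds clearly stretched. On the position of the saddle point along the path, the forecaster concluded that it would be central.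

The geometry comes before the energies. In the optimised saddle point the carbon-carbon contact appears as a C2-C9 distance of 2.14 Å at the transition state, against a C2-C9 distance of 1.51 Å at the product end of the path. For this contact, the blind forecast of 2.20 Å for C2-C9 at the transition state was 0.06 Å too long, which counts as a hit. The carbon-oxygen bond starts with an O7-C5 distance of 1.43 Å at the reactant end of the path, and the saddle point has an O7-C5 distance of 1.78 Å at the transition state. The forecast of 1.95 Å for O7-C5 was 0.17 Å too long.

Lengths alone leave open how much bonding is present, and for that a convention is needed: the bond orders are of Wiberg's kind, in the IAO basis and the charges are IAO charges, at B3LYP-D3(BJ)/def2-SVP. The ring at the saddle point has a C2-C9 bond order of 0.35 at the transition state and an O7-C5 bond order of 0.53. Among the bonds that only change their order, the calculation finds a C1-O7 bond order of 1.35 and a C5-C3 bond order of 1.38, and beside them stand a C2-C1 bond order of 1.50 and a C3-C9 bond order of 2.21. The charges can be read in pairs, each atom at two places on the path. The oxygen carries -0.33 e on O7 at the reactant end of the path and then -0.40 e on O7 at the transition state. The vinyl terminus carries -0.40 e on C2 at the reactant end of the path and then -0.33 e on C2 at the transition state. Expressed as progress, C2-C9 stands at 35% of its change in bond order, and O7-C5 stands at 43% of its change in bond order. On average the two forming and breaking bonds stand at 39% of their change in bond order. As to the course of the path, along the path the bonds change in one stage. On where the saddle point lies, the blind forecast that the transition state would be central does not hold: this is an early transition state.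

The energies need their convention stated once: energies are given in free energy (harmonic, 1 M) at ωB97M-V/def2-TZVP//B3LYP-D3(BJ)/def2-SVP in the gas phase, unless something else is named, and a barrier is counted from the reactant at its lowest located minimum. The step as a whole has a reaction energy of -24.3 kcal/mol in free energy (harmonic, 1 M) between the separate, relaxed molecules of the two sides at ωB97M-V/def2-TZVP//B3LYP-D3(BJ)/def2-SVP in the gas phase. The medium was also varied: going from the gas phase to the SMD (solvation model based on density) continuum model of toluene at B3LYP-D3(BJ)/def2-SVP, in electronic energy, moves the barrier, counted from the reactant at its lowest located minimum, by 0.5 kcal/mol, which counts as about the same. Likewise, going from the gas phase to the SMD (solvation model based on density) continuum model of acetonitrile at B3LYP-D3(BJ)/def2-SVP, in electronic energy, moves the barrier, counted from the reactant at its lowest located minimum, by 0.4 kcal/mol, which counts as about the same. Two other functionals on the same geometries give the spread among methods. One yields a barrier in free energy (harmonic, 1 M) above the reactant at its lowest located minimum at B3LYP-D3(BJ)/def2-SVP in the gas phase that comes to 25.4 kcal/mol. Another yields a barrier in free energy (harmonic, 1 M) above the reactant at its lowest located minimum at M06-2X/6-311+G(d,p)//B3LYP-D3(BJ)/def2-SVP in the gas phase that comes to 30.3 kcal/mol. The reference treatment returns a barrier in free energy (harmonic, 1 M) above the reactant at its lowest located minimum at ωB97M-V/def2-TZVP//B3LYP-D3(BJ)/def2-SVP in the gas phase that comes to 29.2 kcal/mol. Set against that value, the blind forecast of 28.0 kcal/mol for the barrier in free energy (harmonic, 1 M) above the reactant at its lowest located minimum at ωB97M-V/def2-TZVP//B3LYP-D3(BJ)/def2-SVP in the gas phase was 1.2 kcal/mol too low, which counts as a hit.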